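The reaction as drawn is `c1ccc(cc1)-c1ccc(-n2[c:5]c(OC[CH:1]=[CH2:7])c(=O)cc2CO)cc1>>[CH2:7]1[c:5]2n(c(CO)cc(c2OC[CH:1]1)=O)-c1ccc(cc1)-c1ccccc1`. In the reactant, C5 is a ring carbon carrying the unpaired electron. It is flanked by the ring nitrogen, which bears the biphenylyl group, and by the ring carbon that bears the oxygen of the allyl ether. The same ring also holds a carbonyl group and a hydroxymethyl group, and neither of these is bonded to C5. Within the allyl group, C1 is the inner alkene carbon, joined to the methylene next to oxygen, and C7 is the terminal methylene. What happens here is an attack of an aryl radical on an allyl group that closes a six-membered ring. Which alkene carbon does C5 bond to? The labels settle that: C5 bonds to the terminal C7 and not to C1. Comparing the two drawings, C7-C5 forms and C7-C1 falls to a single bond. Nothing is drawn as breaking, and in the product the unpaired electron stands on C1.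

How close do C7 and C5 come at the transition state, and how far has the alkene bond stretched there? The saddle point shows C7-C5 of length 2.36 Å at the saddle alongside C7-C1 measuring 1.34 Å in the transition state. For reference, the calculation finds C7-C1 of length 1.32 Å at the reactant end. The closed ring has C7-C5 at 1.51 Å at the product end of the path and C7-C1 measuring 1.48 Å at the end of the path.

What does this closure cost in energy, and what is the balance of the step? For the energies, barriers count from the starting minimum, as gas-phase electronic energy. The origin of both geometries and energies is the neural network potential OrbMol v2. Closing the ring faces a barrier that comes to 6.3 kcal/mol. The balance of the step is a -38.3 kcal/mol reaction energy from start to end of the path. The path started from one initial conformer. The potential approximates ωB97M-V with def2-TZVPD.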